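`CCCc1cc[n:5]cc1.[CH2:6]1[O:3][O:1]1`

N5 is a bare ring nitrogen: it carries no group, and both of its neighbours in the six-membered ring are carbons bearing hydrogen. The propyl group stands on the ring carbon opposite N5. On the other partner, O3 and O1 are joined to each other and both are joined to C6, which closes a three-membered ring. C6 carries only two hydrogens.

The reaction is `CCCc1cc[n:5]cc1.[CH2:6]1[O:3][O:1]1>>CCCc1cc[n+:5]([O-:3])cc1.[CH2:6]=[O:1]`.

The step drawn here, read from left to right, is an oxidation of a pyridine at nitrogen to its N-oxide by a dioxirane.

N5-O3 forms, O3-O1 breaks, O3-C6 breaks and O1-C6 rises to a double bond.

The forecaster reasoned that the lone pair on N5 would attack O3 and push out the weak oxygen-oxygen bond. It thought that the ring nitrogen would be a moderate nucleophile. The forecaster expected the propyl group to help that nitrogen a little. The forecaster judged the small peroxide ring to be a highly reactive oxidant. The forecaster concluded that the oxygen transfer should be easy. The forecaster argued that the new carbon-oxygen double bond and the ionic stabilization of the N-oxide should repay the cost of opening the ring many times over. It concluded that the net change should be strongly downhill.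

Now the height of the climb. Energies are given in electronic energy at ωB97M-V/def2-TZVP//B3LYP-D3(BJ)/def2-SVP in the gas phase and a barrier is counted from the separated molecules, unless something else is named. The calculation gives a 19.7 kcal/mol barrier above the separated molecules, in electronic energy at ωB97M-V/def2-TZVP//B3LYP-D3(BJ)/def2-SVP in the gas phase. The blind forecast of 12.0 kcal/mol for the barrier in electronic energy above the separated molecules at ωB97M-V/def2-TZVP//B3LYP-D3(BJ)/def2-SVP in the gas phase came out 7.7 kcal/mol too low.

The two partners can also meet first and form a complex, and the count can start there. Counting from that point, the calculation has a 24.4 kcal/mol barrier above the complex of the two partners, in electronic energy at ωB97M-V/def2-TZVP//B3LYP-D3(BJ)/def2-SVP in the gas phase. Counted from the complex of the two partners the barrier in electronic energy at B3LYP-D3(BJ)/def2-SVP in the gas phase is 6.7 kcal/mol higher than counted from the separated molecules. Keep basis-set superposition in mind: with a double-zeta basis, partners that sit close use each other's basis functions, so the complex and the saddle point both come out a few kcal/mol too low relative to the separated molecules.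

Next comes the method. The structures stay fixed and only the way of getting the energy changes. With the saddle point and the minima on both sides kept as optimised at B3LYP-D3(BJ)/def2-SVP, the barrier in electronic energy above the separated molecules in the gas phase comes to 9.1 kcal/mol at B3LYP-D3(BJ)/def2-SVP, 9.2 kcal/mol at B3LYP-D3(BJ)/6-31G(d), 20.2 kcal/mol at M06-2X/6-311+G(d,p), 12.9 kcal/mol at PBE0-D3(BJ)/def2-SVP and 19.7 kcal/mol at ωB97M-V/def2-TZVP. Taking the methods in turn, in electronic energy in the gas phase, the change from B3LYP-D3(BJ)/def2-SVP to B3LYP-D3(BJ)/6-31G(d)//B3LYP-D3(BJ)/def2-SVP moves the barrier, counted from the separated molecules, by 0.1 kcal/mol: the two values count as about the same. For the next method, in electronic energy in the gas phase, the change from B3LYP-D3(BJ)/def2-SVP to PBE0-D3(BJ)/def2-SVP//B3LYP-D3(BJ)/def2-SVP raises the barrier, counted from the separated molecules, by 3.8 kcal/mol. For the third, in electronic energy in the gas phase, the change from B3LYP-D3(BJ)/def2-SVP to M06-2X/6-311+G(d,p)//B3LYP-D3(BJ)/def2-SVP raises the barrier, counted from the separated molecules, by 11.1 kcal/mol.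

Last, where the step leads. The path has a reaction energy of -29.7 kcal/mol between the minima at the two ends of the path, in electronic energy at ωB97M-V/def2-TZVP//B3LYP-D3(BJ)/def2-SVP in the gas phase. The calculation finds a reaction energy of -36.5 kcal/mol between the minima at the two ends of the path, in electronic energy at B3LYP-D3(BJ)/def2-SVP in the gas phase. The two sides show a reaction energy of -26.9 kcal/mol between the separate, relaxed molecules of the two sides, in electronic energy at ωB97M-V/def2-TZVP//B3LYP-D3(BJ)/def2-SVP in the gas phase. The blind forecast of -38.0 kcal/mol for the reaction energy in electronic energy between the separate, relaxed molecules of the two sides at ωB97M-V/def2-TZVP//B3LYP-D3(BJ)/def2-SVP in the gas phase came out 11.1 kcal/mol too low.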